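Which bonds have to change in `CC(C)[C:6]#[N+:9][N-:8][C:7](C)=[C:10](C)[CH3:1]>>CC(C)/[CH:6]=[N:9]/[N:8]=[C:7](/C)[C:10](C)=[CH2:1]`?

H1-C1 has to break and H1-C6 has to form. As drawn, from left to right, this step is a [1,6] shift of hydrogen from a methyl group, cis to the dipole on the far carbon of the vinyl group, to the nitrile carbon of an N-vinyl nitrile imine, giving an azine. This shift is one of two rival steps of this nitrile imine, and this calculation does not show it to beat the other, ring closure to a 4H-pyrazole.

Take the reactant atom by atom. C6 carries an isopropyl group and is joined by a triple bond to N9, which bears the positive formal charge. N8 bears the negative formal charge and links N9 to C7. C7 carries a methyl group and is double-bonded to C10, and C10 carries two methyl groups, one of them C1. H1 is one of the three hydrogens on C1.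

H1 passes from C1 to C6. C1 becomes a methylene end, and C6 bears the former H1 beside its isopropyl group. C1-C10 rises to a double bond and C10-C7 drops to a single bond. C7-N8 rises to a double bond. N9-C6 is a triple bond in the reactant and a double bond in the product. The product carries no formal charge.

As its zero a barrier has the reactant at its lowest located minimum; barriers are told in electronic energy, at B3LYP-D3(BJ)/def2-SVP; no structure was relaxed in a solvent model: each such model acts on the gas-phase geometries as they are. This step's barrier stands at 23.6 kcal/mol in the gas phase and at 23.3 kcal/mol in a conductor-like polarizable continuum model of toluene, and the shift is -0.3 kcal/mol. With 99 steps of this class counted, the median of the shifts is -0.3 kcal/mol, and -0.5 kcal/mol to -0.1 kcal/mol is the span of eight in ten; this step belongs to those counted and lies within that span. With a further step of the class in view, the barrier in the conductor-like model of toluene is estimated as the one in the gas phase less 0.3 kcal/mol; that estimate has a margin of 0.2 kcal/mol, the span's greatest distance from the median; the margin speaks of the shift alone and leaves open whether the continuum model is right; with 0.2 kcal/mol of margin on 0.3 kcal/mol, eight cases of ten share the sign of the shift, while its size runs from -0.5 kcal/mol to -0.1 kcal/mol: which way is settled, how far is not. For the step at hand, 23.6 kcal/mol less 0.3 kcal/mol gives 23.3 kcal/mol, the very value computed in the conductor-like model of toluene, to the tenth; the barrier in the gas phase, left as it is, lies 0.3 kcal/mol from the value computed in the conductor-like model of toluene.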